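`[Au+:2]<-1(<-[C:3](#[C:4]1C)c1c([NH2:5])c(ccc1)-c1ccc(C(NCc2ccccc2)=O)[nH]1)<-[P:1](C(C)C)(C(C)C)C(C)C`

Next to Au2 sit a phosphine, held through P1, and an alkyne, held side-on through C3 and C4. Here is the step: `[Au+:2]<-1(<-[C:3](#[C:4]1C)c1c([NH2:5])c(ccc1)-c1ccc(C(NCc2ccccc2)=O)[nH]1)<-[P:1](C(C)C)(C(C)C)C(C)C>>[Au:2]([C:3]1=[C:4](C)[NH2+:5]c2c1cccc2-c1ccc([nH]1)C(NCc1ccccc1)=O)<-[P:1](C(C)C)(C(C)C)C(C)C`. At the start Au2 carries triisopropylphosphine. C4 carries a methyl group, C3 is bonded to a benzene ring, and the amino nitrogen N5 sits on the neighbouring ring carbon. That ring also carries a pyrrole with a benzyl amide. The step is the closure of a five-membered ring by a neighbouring heteroatom on a gold-bound alkyne. As the drawing has it, C4-N5 forms, and Au2-C4 breaks. OrbMol v2 (a neural network potential) gave both energies and geometries. The system bears one positive charge in all, with no counterion.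

The forecaster saw the drawing, the kind of step, the method and a note on the starting form, but no number. The forecaster reasoned that the phosphine gave the metal plenty of electron density, yet the cationic gold still pulled enough charge from the alkyne to make C4 electrophilic, with the methyl group helping to carry positive charge there. It judged N5 a modest nucleophile, its lone pair partly shared with the ring. The closure was endo, and the rigid arene seemed to force the alkyne to bend as the nitrogen reached C4, which suggested a real but not large barrier. Near the saddle point, gold was pictured slipping toward C3 and becoming nearly sigma-bound there, while its hold on C4 loosened. From the strain and the weak nucleophile, the forecaster expected a somewhat late saddle point. For the end, the forecaster weighed the new carbon-nitrogen sigma bond and a strong gold-carbon bond against the lost alkyne pi bond and the charged nitrogen, with the neighbouring pyrrole and amide helping the ammonium hydrogens in the gas phase. It judged that balance moderately downhill.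

OrbMol v2 was fitted to ωB97M-V/def2-TZVPD; a small network trained at this level on similar steps corrected its electronic energies. The electronic energies hold no zero-point energy. Gas-phase electronic energy is meant, counted from the starting form. The profile climbs to a saddle point 16.7 kcal/mol above the start. A single initial conformer lies behind the barrier. For the barrier the forecast was 13.0 kcal/mol, 3.7 kcal/mol too low. The end lies 5.9 kcal/mol below the start. The end then faces a barrier of 22.6 kcal/mol for the way back. The guess for the end minus the start, -9.0 kcal/mol, was 3.1 kcal/mol too low. C4-N5 goes from 2.30 Å at the saddle point to 1.51 Å after the step. On C4-N5 in the transition state the forecaster gave 2.00 Å, which is 0.30 Å too short. Before the step Au2-C4 is 2.30 Å, at the saddle point 2.73 Å, after the step 3.07 Å. On Au2-C4 at the saddle point the forecaster gave 2.75 Å, which is 0.02 Å too long. Au2-C3 passes from 2.32 Å through 2.11 Å in the transition structure to 2.07 Å. C3-C4 passes from 1.23 Å through 1.26 Å in the transition structure to 1.33 Å. The angle Au2-C3-C4 reads 106° in the transition structure, against 74° before the step and 127° after the step. At the transition state the angle P1-Au2-C3 is 176°, after the step 179°.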